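Start with the bonds, and start with the labels on `C/[N+:7]([CH2-:9])=[CH:4]/C` and `CCOC(=O)C[C:3]#[CH:2]`: C4 and C9 each have to bond to one of the two carbons of the triple bond, C2 and C3, and no bond has to break outright. What else changes in the drawing? C4-N7 drops to a single bond, and C3-C2, drawn triple on the left, stands drawn double on the right.

Now look at what each of these carbons carries. C4 bears a methyl group and C9 is a methylene end. C3 bears the side chain with the ester group, and C2 bears a hydrogen. You can see the fork at once, for two pairings are open.

One pairing puts substituted carbon at substituted carbon: `C/[N+:7]([CH2-:9])=[CH:4]/C.CCOC(=O)C[C:3]#[CH:2]>>CCOC(=O)C[C:3]1=[CH:2][CH2:9][N:7](C)[C@H:4]1C`. Here C4-C3 forms, C9-C2 forms, and the product is `CCOC(=O)CC1=CCN(C)[C@H]1C`. The other puts substituted carbon at unsubstituted carbon: `C/[N+:7]([CH2-:9])=[CH:4]/C.CCOC(=O)C[C:3]#[CH:2]>>CCOC(=O)C[C:3]1=[CH:2][C@@H:4](C)[N:7](C)[CH2:9]1`. Here C4-C2 forms, C9-C3 forms, and the product is `CCOC(=O)C[C:3]1=[CH:2][C@@H:4](C)[N:7](C)[CH2:9]1`. Each product has a ring of five atoms with N7 in it. Read the difference off the rings: in one, the methyl-bearing C4 is bonded to C3, the carbon with the side chain; in the other, C3 is bonded to C9 and C4 to C2.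

Keep both drawings in front of you and carry two questions forward. How far have the new bonds come at each transition state? And how high is each barrier?

A word on the yardstick for the bonds: bond orders are Wiberg bond orders in the IAO basis and charges are IAO charges, at B3LYP-D3(BJ)/def2-SVP. Take the pairing of the two substituted carbons. How far have its new bonds come? C4-C3 stands at 18% of its change in bond order at the transition state of the substituted carbon at substituted carbon path, and C9-C2 stands at 21% of its change in bond order. Does one of the pair stand out? C9-C2 and C4-C3 are about equally far along at the transition state of the substituted carbon at substituted carbon path.

Now turn to the other pairing and ask the same thing. C4-C2 stands at 21% of its change in bond order at the transition state of the substituted carbon at unsubstituted carbon path, and C9-C3 stands at 20% of its change in bond order. And here, does one of the pair stand out? At the transition state of the substituted carbon at unsubstituted carbon path, C4-C2 and C9-C3 are about equally far along. Where do these saddle points stand along their paths? The transition state is early in both paths.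

Time for the heights. What follows is electronic energy at ωB97M-V/def2-TZVP on geometries from B3LYP-D3(BJ)/def2-SVP in the gas phase, with each barrier counted from the separated molecules, wherever nothing else is named. Watch the signs in what comes next. How high are the two barriers? The barrier in electronic energy above the separated molecules at ωB97M-V/def2-TZVP//B3LYP-D3(BJ)/def2-SVP in the gas phase on the substituted carbon at unsubstituted carbon path, -0.2 kcal/mol, and that on the substituted carbon at substituted carbon path, -0.4 kcal/mol, are about the same. How wide is the gap between them? The barrier in electronic energy above the separated molecules at ωB97M-V/def2-TZVP//B3LYP-D3(BJ)/def2-SVP in the gas phase of the substituted carbon at substituted carbon path and that of the substituted carbon at unsubstituted carbon path lie 0.2 kcal/mol apart, which counts as about the same. Can you pick out one pairing from these two heights? The substituted carbon at substituted carbon path and the substituted carbon at unsubstituted carbon path lie too close to name a winner.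

What about the two products, measured against the starting molecules? The reaction energy in electronic energy between the separate, relaxed molecules of the two sides at ωB97M-V/def2-TZVP//B3LYP-D3(BJ)/def2-SVP in the gas phase on the substituted carbon at unsubstituted carbon path, -87.1 kcal/mol, and that on the substituted carbon at substituted carbon path, -87.8 kcal/mol, are about the same.

Is there anything at the transition states that sets the two pairings apart? Look at the charges, atom by atom, beginning with the methyl-bearing carbon. The charge on C4 at the transition state of the substituted carbon at substituted carbon path, -0.14 e, is more negative than that at the transition state of the substituted carbon at unsubstituted carbon path, -0.11 e. The methylene end C9 has -0.31 e on C9 at the transition state of the substituted carbon at substituted carbon path, beside -0.33 e on C9 at the transition state of the substituted carbon at unsubstituted carbon path. Now the two carbons of the triple bond. C2 has -0.26 e on C2 at the transition state of the substituted carbon at substituted carbon path, beside -0.27 e on C2 at the transition state of the substituted carbon at unsubstituted carbon path. C3 has -0.08 e on C3 at the transition state of the substituted carbon at substituted carbon path, beside -0.07 e on C3 at the transition state of the substituted carbon at unsubstituted carbon path.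

Finally, take the method that supplied the geometries. What do the two barriers come to there? The barrier in electronic energy above the separated molecules at B3LYP-D3(BJ)/def2-SVP in the gas phase on the substituted carbon at unsubstituted carbon path, -3.1 kcal/mol, and that on the substituted carbon at substituted carbon path, -3.6 kcal/mol, are about the same.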